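What does the transition state of `C1CC[C:2]([CH3:5])([O:6][CH:7]=[O:9])C1>>C1CC[C:2](=[CH2:5])C1.[O:6]=[CH:7][OH:9]` look like, and how high is its barrier?

On seeing the structures the forecaster thought of one cyclic shift of atoms. The ring should run through C5, H5, O9, C7, O6 and C2. The step drawn here, read from left to right, is an ester pyrolysis (syn elimination of an acid from a carboxylic or carbonic ester).

Let us read the drawing before anything else. C2 is an atom of a five-membered carbon ring, and it carries the methyl carbon C5 and the ester oxygen O6. O6 is joined to C7, and C7 carries the carbonyl oxygen O9. In the drawn change, H5-O9 forms, and H5-C5 and C2-O6 break. C5-C2 rises to a double bond, O6-C7 rises to a double bond, and C7-O9 drops to a single bond.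

Now follow the forecaster's thinking on the energy. The forecaster reasoned that tertiary C2 would stabilise the partial positive character building there as C2-O6 stretched. That should lower the barrier relative to a secondary or primary formate. The forecaster argued that the cyclic array would still cost energy, since it would demand an eclipsed arrangement of the methyl hydrogen and the ester oxygen and a bent path for H5. The forecaster guessed a value for the barrier from these two pulls.

The geometry came next. H5-C5 should be stretched yet unbroken. H5-O9 should still be long, and H5 should sit somewhat past the midpoint toward O9. C2-O6 should be well on in breaking and H5 should be in mid-transfer, so the forecaster concluded that the transition state would be central.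

With those expectations in hand, you can turn to the calculation. The saddle point carries a single imaginary frequency of 775i cm-1. Along the path the bonds change in one stage.

Let us take the energies first. For these, the level is ωB97M-V/def2-TZVP//B3LYP-D3(BJ)/def2-SVP in the gas phase and the energies are given in electronic energy, unless something else is named; a barrier is counted from the reactant at its lowest located minimum. Between the two sides of the step stands a reaction energy in electronic energy between the separate, relaxed molecules of the two sides at ωB97M-V/def2-TZVP//B3LYP-D3(BJ)/def2-SVP in the gas phase that comes to 19.7 kcal/mol. The climb to the saddle point comes out as a 44.6 kcal/mol barrier in electronic energy above the reactant at its lowest located minimum at ωB97M-V/def2-TZVP//B3LYP-D3(BJ)/def2-SVP in the gas phase. The blind forecast of 43.0 kcal/mol for the barrier in electronic energy above the reactant at its lowest located minimum at ωB97M-V/def2-TZVP//B3LYP-D3(BJ)/def2-SVP in the gas phase lies 1.6 kcal/mol under the calculated value and counts as a hit.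

Now go along the moving hydrogen, one end at a time. The computed structures have an H5-C5 distance of 1.10 Å at the reactant end of the path and an H5-C5 distance of 1.23 Å at the transition state. The forecast of 1.35 Å for H5-C5 is 0.12 Å longer than the calculated value.

At the oxygen end, the path offers an H5-O9 distance of 0.99 Å at the product end of the path and an H5-O9 distance of 1.45 Å at the transition state. The forecast of 1.25 Å for H5-O9 is 0.20 Å shorter than the calculated value. H5 is still nearer C5 than O9 at the transition state, so the guess that it would sit past the midpoint toward O9 does not hold.

The third bond is the carbon-oxygen bond at the ring, and it runs from a C2-O6 distance of 1.47 Å at the reactant end of the path to a C2-O6 distance of 2.27 Å at the transition state.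

Lengths are only one way of looking at a bond, so let us add electronic measures. Here the bond orders are of Wiberg's kind, in the IAO basis and the charges are IAO charges, at B3LYP-D3(BJ)/def2-SVP. The optimised saddle point has a bond order of 0.27 for H5-O9 at the transition state. The bond order of H5-C5 at the transition state, 0.58, is larger than that of C2-O6, 0.21. Around the rest of the ring you find a bond order of 1.29 for C5-C2 at the transition state, a bond order of 1.49 for O6-C7 and a bond order of 1.47 for C7-O9.

Charges are best read in pairs, one atom at two points. For the ester oxygen there is O6 with a charge of -0.35 e at the reactant end of the path beside O6 with a charge of -0.55 e at the transition state. For the moving atom there is H5 with a charge of 0.13 e at the reactant end of the path beside H5 with a charge of 0.26 e at the transition state.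

The motion across the saddle point gives another view. Of the stretching of the three forming and breaking bonds in the imaginary mode, H5-O9 makes up 58%, and of the stretching of the three forming and breaking bonds in the imaginary mode, H5-C5 makes up 37%. Of the stretching of the three forming and breaking bonds in the imaginary mode, C2-O6 makes up 5%.

That leaves your question of how far each bond has come. H5-O9 has covered 35% of the way to its product bond order at the transition state, and H5-C5 has covered 42% of the way to its product bond order. Then C2-O6 has covered 76% of the way to its product bond order. At the transition state, C2-O6 is further along than H5-O9, and at the transition state, C2-O6 is further along than H5-C5. On average the three forming and breaking bonds stand at 51% of their change in bond order at the transition state, and the calculation adds a synchronicity of 0.75 at the transition state.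

On the look of the saddle point, the blind forecast that the transition state would be central holds: the saddle point is central.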